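The question: what does the step `C[C:1](C)=[O+:7][O-:2].CC(=O)OCCC[SH:3]>>CC(=O)OCCC[S:3][C:1](C)(C)[O:7][OH:2]` make, what does it break, and how do its two sides read as drawn?

As drawn, from left to right, this step is an addition of the S-H bond of a single thiol molecule across a carbonyl oxide, computed in the gas phase.

Two bonds form, C1-S3 and O2-H3, and S3-H3 breaks; C1-O7 drops to a single bond. H3 passes from S3 to O2. On the left stand two molecules. The carbonyl oxide `C[C:1](C)=[O+:7][O-:2]` has C1 bearing two methyl groups and a double bond to O7; O7 carries a formal positive charge and is bonded to O2, a terminal oxygen with a formal negative charge. The thiol `CC(=O)OCCC[SH:3]` has S3 bearing H3 and a chain of three methylene groups, whose other end is bonded to the oxygen of an acetate ester group. On the right stands one neutral molecule, `CC(=O)OCCC[S:3][C:1](C)(C)[O:7][OH:2]`, a hydroperoxide and a sulfide in one. C1 now has four single bonds, to the two methyl carbons, to S3 and to O7. S3 links C1 to the chain, and O7 and O2 form a peroxide link that ends in the former H3 on O2. The formal charges of the left side are gone from the drawing.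

The comparison is of electronic energies in the gas phase; by reaction energy is meant the difference between the separate, relaxed molecules of the two sides; the two levels differ in how the energy is computed, not in the structures: the geometries are those of B3LYP-D3(BJ)/def2-SVP. The reaction energy of this step is -38.3 kcal/mol at B3LYP/def2-SVP, -46.8 kcal/mol at B3LYP-D3(BJ)/def2-SVP: the reaction energy shifts by -8.5 kcal/mol. For this class (92 counted steps), the median shift is -8.5 kcal/mol and eight of ten fall between -9.9 kcal/mol and -7.4 kcal/mol; this step, one of those counted, lies inside that span. For a further step in this class, the estimate of the reaction energy at B3LYP-D3(BJ)/def2-SVP is the value at B3LYP/def2-SVP less 8.5 kcal/mol, with a margin of 1.4 kcal/mol (how far that span reaches from its median); what the margin covers is the shift's spread among the counted steps, not the error of either level. On this step -38.3 kcal/mol less 8.5 kcal/mol gives -46.8 kcal/mol, which is the value computed at B3LYP-D3(BJ)/def2-SVP to the tenth; the rule aside, 8.5 kcal/mol separates the value at B3LYP/def2-SVP from the value at B3LYP-D3(BJ)/def2-SVP.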